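How high is the barrier when this sulfine adds to this alkyne, and how far does that figure depend on the kind of calculation?

Start with the drawing: `CC(C)/[CH:5]=[S+:3]/[O-:9].C1COC([C:1]#[CH:4])O1>>CC(C)[C@@H:5]1[S:3][O:9][CH:4]=[C:1]1C1OCCO1`. On the left stands a carbon, C5, that carries an isopropyl group and one hydrogen. C5 is double-bonded to S3, and S3 carries a formal positive charge. S3 is also bonded to O9, which carries a formal negative charge. The other molecule is a terminal alkyne. Its end carbon, C4, bears one hydrogen. Its inner carbon, C1, bears a dioxolane ring, attached through the ring carbon that stands between the two ring oxygens. As drawn, from left to right, this step is a 1,3-dipolar cycloaddition of a sulfine (a thiocarbonyl oxide) to an alkyne.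

Now read the changes off the labels. Two bonds form: C5-C1 and O9-C4. So the carbon end of the sulfine joins the alkyne carbon that bears the dioxolane ring, and the oxygen end joins the alkyne carbon that bears the hydrogen. C5-S3 drops to a single bond, and the triple bond C1-C4 becomes a double bond. At the saddle point, the reacting atoms C5, S3, O9, C4 and C1 form a ring of five atoms.

The product holds a new ring of five atoms: one sulfur, one oxygen and three carbons, with the sulfur and the oxygen adjacent. In it, C5 is a stereocentre bearing the isopropyl group, its hydrogen, S3 and C1. C4 now bears O9 beside its hydrogen, and S3 and O9 carry no formal charge. Both barriers are electronic energies in the gas phase, counted from the complex of the two partners, on geometries from B3LYP-D3(BJ)/def2-SVP. The barrier of this step: 17.0 kcal/mol at B3LYP-D3(BJ)/def2-SVP; 24.4 kcal/mol at ωB97M-V/def2-TZVP; the move, +7.4 kcal/mol. Over 46 steps of the class, computed alike, that change has a median of +6.8 kcal/mol; its middle eight tenths run from +5.6 kcal/mol to +7.6 kcal/mol: this step lies inside that span. What to allow for on a next step of this class computed alike: 1.2 kcal/mol around the barrier at B3LYP-D3(BJ)/def2-SVP with the class's median added, as in eight of ten or more of these steps. On this step itself 17.0 kcal/mol with the median added gives 23.8 kcal/mol, 0.6 kcal/mol from the 24.4 kcal/mol at ωB97M-V/def2-TZVP: within that allowance; taken as it is, the barrier at B3LYP-D3(BJ)/def2-SVP misses that at ωB97M-V/def2-TZVP by 7.4 kcal/mol; this step is itself among the 46 steps counted.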